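On seeing `[NH:7]=[NH:9].C/[N:4]=[CH:8]/c1cc(F)cc(F)c1>>C[NH:4][CH2:8]c1cc(F)cc(F)c1.[N:7]#[N:9]`, the forecaster reasoned that the dinitrogen leaving on the right would be a very stable molecule and that its release would make the step strongly downhill overall. The step drawn here, read from left to right, is a transfer of two hydrogens from cis-diimide to an imine. Partner A is `[NH:7]=[NH:9]`, which bears H7, H9, N7 and N9, and partner B is `C/[N:4]=[CH:8]/c1cc(F)cc(F)c1`, which bears N4 and C8.

Read from the drawing, partner A carries one hydrogen on each nitrogen, H7 on N7 and H9 on N9, with a double bond between the two nitrogens. Partner B has a methyl group on N4 and, at C8, one hydrogen and a benzene ring that bears two fluorine atoms. H7 goes to C8 and H9 goes to N4, so H7-C8 and H9-N4 form while H7-N7 and N9-H9 break. C8-N4 drops to a single bond, and N7-N9 rises to a triple bond. The product on the right keeps its methyl group and its fluorinated ring, and C8 there bears two hydrogens.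

The forecaster concluded that a step this downhill would have an early transition state. At that point N9-H9 should be stretched but not yet broken, and H9-N4 should still be long. The forecaster guessed a definite value for each of these two lengths. For the height of the barrier, the forecaster reasoned that a polar imine should lower it relative to a plain alkene. It guessed one figure for the climb from the complex of the two partners.

The calculation locates a saddle point with a single imaginary frequency of 837i cm-1, and the path runs in one stage. In that mode the motion is shared out among the four bonds. H9-N4 makes up 46% of the stretching of the four forming and breaking bonds in the imaginary mode, and N9-H9 makes up 30% of the stretching of the four forming and breaking bonds in the imaginary mode. On the side of H7, H7-C8 makes up 16% of the stretching of the four forming and breaking bonds in the imaginary mode, and H7-N7 makes up 8% of the stretching of the four forming and breaking bonds in the imaginary mode.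

Now the lengths around H9. On the side of partner A the path opens with N9-H9 measuring 1.06 Å at the reactant end of the path, and next comes N9-H9 measuring 1.19 Å at the transition state. The forecast of 1.20 Å for N9-H9 came out 0.01 Å too long, which counts as a hit. On the side of partner B the path ends with H9-N4 measuring 1.02 Å at the product end of the path, and the hydrogen in transit shows H9-N4 measuring 1.41 Å at the transition state. The forecast of 1.35 Å for H9-N4 came out 0.06 Å too short, which counts as a hit. The other hydrogen travels between N7 and C8. Its old bond gives H7-N7 measuring 1.06 Å at the reactant end of the path and then H7-N7 measuring 1.14 Å at the transition state. Its new bond shows H7-C8 measuring 1.71 Å, and the path ends with H7-C8 measuring 1.11 Å at the product end of the path.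

Bond orders give a second reading of the same structure, and the charges are IAO charges and the bond orders are of Wiberg's kind, in the IAO basis, at B3LYP-D3(BJ)/def2-SVP. Of the bonds that break, the saddle point keeps H7-N7 with a bond order of 0.71 at the transition state and N9-H9 with a bond order of 0.59. The new bonds to partner B appear with H7-C8 with a bond order of 0.18 and H9-N4 with a bond order of 0.32. Between the heavy atoms the structure has N7-N9 with a bond order of 2.20 and C8-N4 with a bond order of 1.52. Around H7, H7-C8 has covered 17% of the way to its product bond order, and H7-N7 has covered 19% of the way to its product bond order. At the transition state, H7-N7 and H7-C8 are about equally far along. Along the path H7-N7 and H7-C8 change together. Around H9, H9-N4 has covered 29% of the way to its product bond order at the transition state, and N9-H9 has covered 30% of the way to its product bond order. At the transition state, N9-H9 and H9-N4 are about equally far along. How far along the path does the saddle point stand as a whole? On average the four forming and breaking bonds stand at 24% of their change in bond order at the transition state, and the structure carries a synchronicity of 0.84 at the transition state. The blind forecast that the transition state would be early holds: this is an early transition state.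

Which way does charge pass between the partners? Partner A offers the HOMO of partner A at -6.6 eV at B3LYP-D3(BJ)/def2-SVP, and partner B offers the LUMO of partner B at -1.7 eV at B3LYP-D3(BJ)/def2-SVP. In the other pairing, partner B offers the HOMO of partner B at -7.0 eV at B3LYP-D3(BJ)/def2-SVP, and partner A offers the LUMO of partner A at -1.5 eV at B3LYP-D3(BJ)/def2-SVP. The gap from the HOMO of partner A to the LUMO of partner B at B3LYP-D3(BJ)/def2-SVP, 4.9 eV, is smaller than the gap from the HOMO of partner B to the LUMO of partner A at B3LYP-D3(BJ)/def2-SVP, 5.5 eV. Partner A has given up 0.11 e of charge at the transition state, and partner B has taken up 0.11 e of charge at the transition state.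

Energy is the last question. What follows is electronic energy at ωB97M-V/def2-TZVP on geometries from B3LYP-D3(BJ)/def2-SVP in the gas phase wherever nothing else is named, with each barrier counted from the complex of the two partners. Each partner pays for its change of shape on the way to the saddle point. For partner A the computed cost is an electronic distortion energy of partner A of 10.8 kcal/mol at B3LYP-D3(BJ)/def2-SVP in the gas phase. Partner B comes with an electronic distortion energy of partner B of 4.3 kcal/mol at B3LYP-D3(BJ)/def2-SVP in the gas phase. Set against these stands an electronic interaction energy of -21.6 kcal/mol between the two distorted partners at the transition state at B3LYP-D3(BJ)/def2-SVP in the gas phase. Over the whole step the calculation finds a reaction energy of -68.4 kcal/mol in electronic energy between the minima at the two ends of the path at ωB97M-V/def2-TZVP//B3LYP-D3(BJ)/def2-SVP in the gas phase. The climb itself remains. Keeping the structures of the saddle point and of the minima on both sides as B3LYP-D3(BJ)/def2-SVP gave them, the barrier in electronic energy above the complex of the two partners in the gas phase is 2.9 kcal/mol at B3LYP-D3(BJ)/def2-SVP, 7.1 kcal/mol at M06-2X/def2-TZVP, 1.2 kcal/mol at PBE0-D3(BJ)/def2-SVP, 7.8 kcal/mol at ωB97X-D/6-311+G(d,p) and 8.6 kcal/mol at ωB97M-V/def2-TZVP. The blind forecast of 23.0 kcal/mol for the barrier in electronic energy above the complex of the two partners at ωB97M-V/def2-TZVP//B3LYP-D3(BJ)/def2-SVP in the gas phase came out 14.4 kcal/mol too high.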